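The bonds to be made and broken are read from the labelled reaction `[CH2:5]=[O+:7][O-:6].CC(=O)/[CH:9]=[CH:3]/N(C)C>>CC(=O)[C@H:9]1[O:6][O:7][CH2:5][C@@H:3]1N(C)C`. As drawn, from left to right, this step is a 1,3-dipolar cycloaddition of a carbonyl oxide to an alkene. The new bonds are C5-C3 and O6-C9, and no bond is drawn as broken. C5-O7 drops to a single bond, and C3-C9 drops to a single bond. The carbonyl oxide on the left, `[CH2:5]=[O+:7][O-:6]`, is a chain of three atoms: the methylene carbon C5, doubly bonded to the central oxygen O7, which carries a formal positive charge, and the terminal oxygen O6, which carries a formal negative charge. The alkene, `CC(=O)/[CH:9]=[CH:3]/N(C)C`, has its double bond between C9 and C3 and is drawn trans. C9 bears an acetyl group and one hydrogen, and C3 bears a dimethylamino group and one hydrogen. C5 bears two hydrogens. The right side is a single neutral molecule, `CC(=O)[C@H:9]1[O:6][O:7][CH2:5][C@@H:3]1N(C)C`, with a five-membered ring of three carbon atoms and two adjacent oxygen atoms. The formal charges of O7 and O6 are absent on this side. C9 and C3 are stereocentres in the product, and each is drawn with a defined configuration. In this class two molecules become one; a single level serves throughout, B3LYP-D3(BJ)/def2-SVP in the gas phase, for geometries and harmonic frequencies too; the two reaction energies told here are taken between the separate, relaxed molecules of the two sides, as the product side's energy less the reactant side's. A correction of +4.7 kcal/mol leads from this step's reaction energy of -52.9 kcal/mol in electronic energy to -48.2 kcal/mol with zero-point energy. The correction is a change in zero-point energy, the energy that every vibration keeps even at absolute zero: two molecules end as one, so free motion has turned into further vibrations, and the product side holds more zero-point energy. Leaving the class aside and counting all 22,029 computed steps in which two molecules become one, none larger than 28 non-hydrogen atoms, around a median of +4.5 kcal/mol, four in five of the corrections lie from +3.4 kcal/mol to +5.6 kcal/mol; where no class is known, add 4.5 kcal/mol to the electronic reaction energy and keep a margin of 1.1 kcal/mol. That margin comes from the classes counted, most of them cycloadditions, and holds less often outside them. Set apart as this class, 241 counted steps show a median correction of +5.1 kcal/mol, with +4.5 kcal/mol to +5.5 kcal/mol for four in five; the step told here stands inside that range. For a further step of the class: add 5.1 kcal/mol to its electronic reaction energy to obtain the one with zero-point energy; margin 0.6 kcal/mol (how far that range reaches from its median); a margin here is on the correction alone, not on the reaction energy's own accuracy. This step by the coarser rule: -48.4 kcal/mol, against -48.2 kcal/mol from the calculation, a gap of 0.2 kcal/mol, inside that rule's margin of 1.1 kcal/mol. The class's rule yields -52.9 kcal/mol plus 5.1 kcal/mol, that is -47.8 kcal/mol, and leaves 0.4 kcal/mol to the computed -48.2 kcal/mol: inside the class's margin of 0.6 kcal/mol; on this step the rule by the count of molecules is the closer of the two.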